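Two bonds have to change in `CCC(=O)c1ccc[c:5]([O:7]/[C:4](C(F)(F)F)=[N:3]/C)c1>>CCC(=O)c1ccc[c:5]([N:3](C)[C:4](C(F)(F)F)=[O:7])c1`: C5-N3 forms and C5-O7 breaks. On the left the chain of reacting atoms runs from C5 to O7, from O7 to C4 and from C4 to N3. On the right it runs from O7 to C4, from C4 to N3 and from N3 to C5. The ring carbon C5 thus exchanges its oxygen for a nitrogen. As drawn, O7-C4 rises to a double bond and C4-N3 drops to a single bond. The trifluoromethyl group stays on C4, the methyl group stays on N3, and the ketone chain on the ring is drawn alike on both sides.

As drawn, from left to right, this step is a Chapman rearrangement.

Which structures carry the energies? The saddle point and the minima on both sides were optimised at B3LYP-D3(BJ)/def2-SVP, and every other level here is a single point on those geometries. Two questions are open: how high is the saddle point, and how far does the number differ from level to level?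

How high is it at the level of the geometries? The level is B3LYP-D3(BJ)/def2-SVP in the gas phase, the energies are given in electronic energy and a barrier is counted from the reactant at its lowest located minimum, unless something else is named. For this step the calculation finds a barrier of 44.8 kcal/mol in electronic energy above the reactant at its lowest located minimum at B3LYP-D3(BJ)/def2-SVP in the gas phase.

And what separates the two minima on either side of it? The same structures yield a reaction energy that comes to -20.9 kcal/mol in electronic energy between the reactant and the product, each at its lowest located minimum at B3LYP-D3(BJ)/def2-SVP in the gas phase.

What becomes of these numbers when the basis set changes and the rest of the level stays? This single point yields a barrier of 42.2 kcal/mol in electronic energy above the reactant at its lowest located minimum at B3LYP-D3(BJ)/def2-TZVP//B3LYP-D3(BJ)/def2-SVP in the gas phase. With B3LYP-D3(BJ)/def2-SVP as the reference, B3LYP-D3(BJ)/def2-TZVP//B3LYP-D3(BJ)/def2-SVP gives a barrier, counted from the reactant at its lowest located minimum, that is 2.6 kcal/mol lower, in electronic energy in the gas phase. For the two minima, the same single point carries a reaction energy that comes to -20.5 kcal/mol in electronic energy between the reactant and the product, each at its lowest located minimum at B3LYP-D3(BJ)/def2-TZVP//B3LYP-D3(BJ)/def2-SVP in the gas phase.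

What remains is a level with another functional and another basis set, again on the same structures. Its single point comes out with a barrier of 47.8 kcal/mol in electronic energy above the reactant at its lowest located minimum at M06-2X/6-311+G(d,p)//B3LYP-D3(BJ)/def2-SVP in the gas phase. With B3LYP-D3(BJ)/def2-SVP as the reference, M06-2X/6-311+G(d,p)//B3LYP-D3(BJ)/def2-SVP gives a barrier, counted from the reactant at its lowest located minimum, that is 3.0 kcal/mol higher, in electronic energy in the gas phase. For the two minima, this single point carries a reaction energy that comes to -20.8 kcal/mol in electronic energy between the reactant and the product, each at its lowest located minimum at M06-2X/6-311+G(d,p)//B3LYP-D3(BJ)/def2-SVP in the gas phase.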